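The question is what the barrier of the step `O=[C:7]=[C:3](Cl)Cl.CC(C)(c1ccoc1)[C:1]#[CH:8]>>CC(C)(c1ccoc1)[C:1]1=[CH:8][C:3](Cl)(Cl)[C:7]1=O` amounts to, given that one saddle point can be quoted as several different numbers.

The structures come first. In the ketene, C7 is the central carbon, doubly bonded to oxygen and to C3, and C3 carries two chlorine atoms. In the alkyne, C8 is the terminal carbon and carries one hydrogen. C1 is the internal carbon, and next to it stands a carbon with two methyl groups and a furan ring. Two new bonds are needed, C3-C8 and C7-C1. C3-C7 drops to a single bond. C1-C8 is a triple bond on the left and a double bond on the right. The product holds a four-membered ring with a ketone group and a carbon bearing two chlorine atoms.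

The step drawn here, read from left to right, is a [2+2] cycloaddition of a ketene with an alkyne to a cyclobutenone.

Three questions are open. How high is the barrier above the two separated molecules? How far does that number move when the structures stay and the level of theory changes? What does a continuum medium do to it?

For the height, energies are given in electronic energy at ωB97M-V/def2-TZVP//B3LYP-D3(BJ)/def2-SVP in the gas phase and a barrier is counted from the separated molecules, unless something else is named. The computed step has a 17.0 kcal/mol barrier at ωB97M-V/def2-TZVP//B3LYP-D3(BJ)/def2-SVP in the gas phase, in electronic energy, above the separated molecules.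

Now the level of theory. Keeping the structures of the saddle point and of the minima on both sides as B3LYP-D3(BJ)/def2-SVP gave them, the barrier in electronic energy above the separated molecules in the gas phase is 8.8 kcal/mol at B3LYP-D3(BJ)/def2-SVP, 13.5 kcal/mol at B3LYP-D3(BJ)/def2-TZVP, 14.9 kcal/mol at M06-2X/6-311+G(d,p), 13.5 kcal/mol at ωB97X-D/def2-SVP and 17.0 kcal/mol at ωB97M-V/def2-TZVP.

Each of these levels can be held against the one that supplied the structures. Set against B3LYP-D3(BJ)/def2-SVP, B3LYP-D3(BJ)/def2-TZVP//B3LYP-D3(BJ)/def2-SVP raises the barrier, counted from the separated molecules, by 4.7 kcal/mol; both barriers are in electronic energy in the gas phase. Next, set against B3LYP-D3(BJ)/def2-SVP, M06-2X/6-311+G(d,p)//B3LYP-D3(BJ)/def2-SVP raises the barrier, counted from the separated molecules, by 6.1 kcal/mol; both barriers are in electronic energy in the gas phase. Then, set against B3LYP-D3(BJ)/def2-SVP, ωB97X-D/def2-SVP//B3LYP-D3(BJ)/def2-SVP raises the barrier, counted from the separated molecules, by 4.7 kcal/mol; both barriers are in electronic energy in the gas phase.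

The medium remains. Going from the gas phase to a conductor-like polarizable continuum model of toluene at B3LYP-D3(BJ)/def2-SVP, in electronic energy, lowers the barrier, counted from the separated molecules, by 1.3 kcal/mol, and going from the gas phase to the SMD (solvation model based on density) continuum model of toluene at B3LYP-D3(BJ)/def2-SVP, in electronic energy, lowers the barrier, counted from the separated molecules, by 1.2 kcal/mol. With the other solvent, going from the gas phase to a conductor-like polarizable continuum model of acetonitrile at B3LYP-D3(BJ)/def2-SVP, in electronic energy, lowers the barrier, counted from the separated molecules, by 2.7 kcal/mol, and going from the gas phase to the SMD (solvation model based on density) continuum model of acetonitrile at B3LYP-D3(BJ)/def2-SVP, in electronic energy, lowers the barrier, counted from the separated molecules, by 3.1 kcal/mol.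

Beyond the saddle point, the path leads to the four-membered ring of the product.

The step shows a -50.4 kcal/mol reaction energy at ωB97M-V/def2-TZVP//B3LYP-D3(BJ)/def2-SVP in the gas phase, in electronic energy, between the minima at the two ends of the path.

The calculation gives a -50.5 kcal/mol reaction energy at B3LYP-D3(BJ)/def2-SVP in the gas phase, in electronic energy, between the minima at the two ends of the path.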